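`CS(=O)(=O)N1CCc2c(c(-c3ccc(Br)cc3)nn2C[C@H](O)[CH2:3][N:7]2[CH2:2][CH2:4][CH:8]([c:1]3c[nH]c4ncccc43)[CH2:5][CH2:6]2)C1`

This molecule holds a pyrazole fused along one edge to a non-aromatic nitrogen ring, whose nitrogen bears a methanesulfonyl group. The pyrazole also carries a phenyl ring with bromine at its far end, and one pyrazole nitrogen starts a hydroxyl-bearing chain that reaches N7 of a piperidine through C3. Across that piperidine from N7, the ring atom C8 holds a fused pyrrole and pyridine pair through C1. The structure is this: `CS(=O)(=O)N1CCc2c(c(-c3ccc(Br)cc3)nn2C[C@H](O)[CH2:3][N:7]2[CH2:2][CH2:4][CH:8]([c:1]3c[nH]c4ncccc43)[CH2:5][CH2:6]2)C1` The moving part is the ring path C6-C5-C8-C4-C2-N7, which the bond between N7 and C6 joins end to end. The motion is a piperidine ring moving out of its chair. C1 on C8 is equatorial and C3 on N7 is equatorial in the starting chair. The source of the energies and geometries is the neural network potential OrbMol v2.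

The forecaster began from the chair, with both large groups free of axial crowding, and took the start for a deep minimum that cost mainly torsional strain to leave. The route to a twist-boat, it reasoned, ran through a half-chair-like region where several ring bonds nearly eclipsed, as in cyclohexane, though the nitrogen softened those torsions a little, having fewer hydrogens to eclipse and a flexible pyramid. N7 and C8 faced each other across the ring, and the forecaster saw that both groups could stay pseudo-equatorial in a twist-boat, avoiding a severe flagpole contact while N7 adjusted its pyramid. The aromatic group on C8 was charged a minor penalty through gauche contacts with C4 and C5. The hydroxyl next to C3 was thought to donate a hydrogen bond to the N7 lone pair, and this contact was judged likely to survive in a slightly weakened form. The bromoaryl and sulfonyl parts were treated as spectators, and the end form was placed moderately above the chair, with the barrier about equal to that of cyclohexane or a little above it.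

The calculation followed this same ring path. The potential was fitted to ωB97M-V/def2-TZVPD. The two minima are a chair and a boat-like form. Counting starts at the starting form, in gas-phase electronic energy, unless noted. Between the minima the path crosses a barrier of 9.5 kcal/mol in electronic energy. The barrier rests on a single initial conformer. On the barrier in electronic energy the forecaster gave 10.5 kcal/mol, which is 1.0 kcal/mol too high. The same profile holds a barrier of 1.3 kcal/mol in electronic energy for the way back, and thermal terms give a free energy barrier of 10.1 kcal/mol at 298 K (low modes treated after Grimme). The second minimum sits 8.2 kcal/mol above the first in electronic energy, and in free energy at 298 K the end lies at 8.3 kcal/mol against the start. On the end minus the start in electronic energy the forecaster offered 5.8 kcal/mol, which is 2.4 kcal/mol too low. In the chair the total pucker of the ring is 0.56 Å, at the saddle point 0.64 Å, in the boat-like form 0.75 Å. The sum of the three bond angles at N7 is about 340° in the chair, 337° at the transition state and about 340° in the boat-like form. This is the first leg of a ring inversion; the way on to the other chair was not computed.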